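`CS[C:7](=[S:2])[O:8][CH2:5][CH2:4]CC#N>>CS[C:7]([SH:2])=[O:8].N#CC[CH:4]=[CH2:5]`

`CS[C:7](=[S:2])[O:8][CH2:5][CH2:4]c1c(F)c(F)c(F)c(F)c1F>>CS[C:7]([SH:2])=[O:8].Fc1c(F)c(F)c([CH:4]=[CH2:5])c(F)c1F`

Each of the two reactions drawn here, read from left to right, is a Chugaev elimination.

In both reactions the same xanthate core reacts: C7 is a thiocarbonyl carbon, double-bonded to S2 and single-bonded to a methylthio group and to O8, and O8 joins it to a two-carbon chain, the methylene C5 and then C4, which carries H4. The cyanomethyl member and the pentafluorophenyl member share this framework. In each, H4 passes from carbon to sulfur: the H4-S2 bond forms, the H4-C4 bond breaks, and the C5-O8 bond breaks in the same step. C4-C5 rises to a double bond, O8-C7 rises to a double bond, and C7-S2 drops to a single bond. The atoms S2, C7, O8, C5, C4 and H4 make up a ring of six atoms at the transition state. The one group that differs stands directly on C4, the atom whose bond to H4 breaks. In the cyanomethyl member it is a methylene carrying a cyano group; in the pentafluorophenyl member it is a benzene ring with five fluorine atoms, bonded to C4 through its sixth ring carbon. Both reactions give the same sulfur product, in which C7 bears the methylthio group, a carbonyl oxygen O8 and the thiol sulfur S2 with the former H4. The other product is an alkene with its double bond at C4-C5: allyl cyanide from the cyanomethyl member, pentafluorostyrene from the pentafluorophenyl member.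

The barriers are told at B3LYP-D3(BJ)/def2-SVP, in the gas phase, all of them; which barrier is the lower is said only for gaps over 1.0 kcal/mol; one set of geometries, from B3LYP-D3(BJ)/def2-SVP, serves both kinds of energy, and the harmonic frequencies come from there too; the two barriers have one kind of zero: the reactant at its lowest located minimum; the free energies are for 298.15 K, each molecule taken as an ideal gas at 1 atm. In electronic energy, the cyanomethyl member has a barrier of 41.0 kcal/mol and the pentafluorophenyl member one of 38.9 kcal/mol; the pentafluorophenyl member's is the lower by 2.1 kcal/mol. The cyanomethyl member's barrier stands at 35.1 kcal/mol and the pentafluorophenyl member's at 34.2 kcal/mol in free energy; with 0.9 kcal/mol between the two, the barriers are too close to call. The change from electronic energy to free energy moves the cyanomethyl member's barrier by -5.9 kcal/mol and the pentafluorophenyl member's by -4.7 kcal/mol; the gap between the two, counted as the pentafluorophenyl member's barrier less the cyanomethyl member's, changes from -2.1 kcal/mol to -0.9 kcal/mol, by 1.2 kcal/mol. Across 75 counted pairs of 92 reactions in this class, the same change of the kind of energy moves a barrier by 5.2 kcal/mol in the median and a pair's gap by 0.6 kcal/mol, sizes without sign; eight of ten gaps move by 1.2 kcal/mol or less; counted over the 56 pairs whose gap is called in electronic energy: the same order in free energy in 46, the other order in none, too close to call in 10; this pair is among those counted. With a further pair of the class in view, the gap in electronic energy stands for the gap in free energy, give or take 1.2 kcal/mol in eight cases of ten; a barrier by itself moves by 5.2 kcal/mol in the median, at least twice as far as a gap (0.6 kcal/mol); none of these numbers says how accurate the harmonic treatment is. For this pair the gap's move is 1.2 kcal/mol: within the 1.2 kcal/mol of eight in ten; and the order that is called in electronic energy cannot be called in free energy.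

How often such an estimate holds was counted on some computed cases of the class; for further cases it may hold less often.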